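How high is the barrier of the step below, and how far does its quoted value move with the level of theory and the medium?

The reactant is `COC(=O)c1ccc(/[N:3]=[CH:8]/[C:5](C(F)(F)F)=[N+:2]=[N-:9])cc1`. N3 carries an aryl ring with an ester group in the para position and is doubly bonded to C8. C8 carries one hydrogen and is singly bonded to C5. C5 carries the trifluoromethyl group and is doubly bonded to N2, which is doubly bonded to the terminal N9. The product is `COC(=O)c1ccc(-[n:3]2[cH:8][c:5](C(F)(F)F)[n:2][n:9]2)cc1`. The step drawn here, read from left to right, is a ring closure of an alpha-diazoimine to a 1,2,3-triazole. One bond forms, N3-N9. C8-C5 gains double-bond character, and N3-C8 and C5-N2 drop to single bonds. The drawn product holds a five-membered ring.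

From the structures one would expect an easy closure, because no sigma bond would have to break and the transition state would be cyclic. The forecaster reasoned that the trifluoromethyl group on C5 would make N9 less nucleophilic, but probably mistook the role of N9, which in such closures is the electrophile. It reasoned that the para ester would weaken the donor role of N3. The forecaster expected both groups to push the barrier up a little. The forecaster assumed that the imine geometry would need no prior isomerization and that this head start would limit the barrier. The forecaster expected a strongly downhill step, because the stored energy of the diazo group would be released on forming a stable ring. It reasoned that the trifluoromethyl group would reduce this release slightly.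

The barrier first needs a definition: unless something else is named, barriers are counted from the minimum at the reactant end of the path and given in electronic energy, in the gas phase, at ωB97M-V/def2-TZVP//B3LYP-D3(BJ)/def2-SVP. The calculation finds a barrier of 8.6 kcal/mol above the minimum at the reactant end of the path, in electronic energy at ωB97M-V/def2-TZVP//B3LYP-D3(BJ)/def2-SVP in the gas phase. The blind forecast of 14.0 kcal/mol for the barrier in electronic energy above the minimum at the reactant end of the path at ωB97M-V/def2-TZVP//B3LYP-D3(BJ)/def2-SVP in the gas phase turned out 5.4 kcal/mol too high.

The next question is what the choice of level does to this number. One set of structures, the saddle point and the minima on both sides as optimised at B3LYP-D3(BJ)/def2-SVP, gives a barrier in electronic energy above the minimum at the reactant end of the path in the gas phase of 6.0 kcal/mol at B3LYP-D3(BJ)/def2-SVP, 6.4 kcal/mol at B3LYP/6-31G(d), 6.4 kcal/mol at PBE0-D3(BJ)/def2-SVP, 7.6 kcal/mol at ωB97X-D/def2-SVP and 8.6 kcal/mol at ωB97M-V/def2-TZVP. Each of these values can be set beside the one from the level of the geometries. For the first comparison, set against B3LYP-D3(BJ)/def2-SVP, B3LYP/6-31G(d)//B3LYP-D3(BJ)/def2-SVP moves the barrier, counted from the minimum at the reactant end of the path, by 0.4 kcal/mol: the two values count as about the same; both barriers are in electronic energy in the gas phase. In the second, set against B3LYP-D3(BJ)/def2-SVP, PBE0-D3(BJ)/def2-SVP//B3LYP-D3(BJ)/def2-SVP moves the barrier, counted from the minimum at the reactant end of the path, by 0.4 kcal/mol: the two values count as about the same; both barriers are in electronic energy in the gas phase. The third comparison gives a clear shift: set against B3LYP-D3(BJ)/def2-SVP, ωB97X-D/def2-SVP//B3LYP-D3(BJ)/def2-SVP raises the barrier, counted from the minimum at the reactant end of the path, by 1.6 kcal/mol; both barriers are in electronic energy in the gas phase.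

The medium comes next, with four continuum models tried on the same saddle point. To begin with, at B3LYP-D3(BJ)/def2-SVP, in electronic energy, a conductor-like polarizable continuum model of toluene in place of the gas phase moves the barrier, counted from the minimum at the reactant end of the path, by 0.3 kcal/mol: the two values count as about the same. Next, at B3LYP-D3(BJ)/def2-SVP, in electronic energy, the SMD (solvation model based on density) continuum model of toluene in place of the gas phase moves the barrier, counted from the minimum at the reactant end of the path, by 0.4 kcal/mol: the two values count as about the same. For the other solvent, at B3LYP-D3(BJ)/def2-SVP, in electronic energy, a conductor-like polarizable continuum model of acetonitrile in place of the gas phase moves the barrier, counted from the minimum at the reactant end of the path, by 0.5 kcal/mol: the two values count as about the same. Its second model completes the set: at B3LYP-D3(BJ)/def2-SVP, in electronic energy, the SMD (solvation model based on density) continuum model of acetonitrile in place of the gas phase moves the barrier, counted from the minimum at the reactant end of the path, by 0.2 kcal/mol: the two values count as about the same.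

What remains is where the step leads, the ring product. The closure has a reaction energy of -19.2 kcal/mol between the minima at the two ends of the path, in electronic energy at B3LYP-D3(BJ)/def2-SVP in the gas phase. It also has a reaction energy of -23.5 kcal/mol between the minima at the two ends of the path, in electronic energy at ωB97M-V/def2-TZVP//B3LYP-D3(BJ)/def2-SVP in the gas phase. The blind forecast of -38.0 kcal/mol for the reaction energy in electronic energy between the minima at the two ends of the path at ωB97M-V/def2-TZVP//B3LYP-D3(BJ)/def2-SVP in the gas phase turned out 14.5 kcal/mol too low.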